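What could be seen before any number existed? The forecaster had the reactant `[H]/[N:6]=[C:8](\C)[CH:3]1C[C:9]1=C`, the product `C=[C:9]1C[CH:3]=[C:8](C)[NH:6]1`, the four bonds that change, and the question. It had no length, no energy and no bond order of the saddle point.

What do the drawings alone say? In the reactant C3 and C9 are members of a three-membered ring, and C9 carries a methylene group outside that ring. C3 is bonded to C8, which bears a methyl group and is doubly bonded to N6. In the product C9-N6 is a new bond, C3-C9 is lost, and a five-membered ring holds the nitrogen. C3-C8 rises to a double bond. C8-N6 drops to a single bond. The reacting atoms C3, C8, N6 and C9 make a ring of four at the saddle point.

How did the forecast go from there? The forecaster reasoned that electron density left on C3 could spread over C8 toward N6, so that N6 could take up C9. It thought that C9 would gain scant stabilisation of its own while held by two partial bonds. The forecaster expected both partial bonds to be moderately long for that reason. It expected the breaking bond to be the shorter of the two, because C3 would still hold C9 while N6 would only be reaching for it. The forecaster judged that this balance should put the transition state in the middle between the two sides. For the barrier, the forecaster argued that a shift of this kind should be costly, and that opening the small ring would temper the cost.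

What has to be known to test the geometry? The two partial bonds: the calculation gives lengths of 2.30 Å for C9-N6 and 2.09 Å for C3-C9 at the transition state. A length alone leaves open how far each bond has changed, and for that a definition is needed: by bond order is meant the Wiberg bond order in the IAO basis, by charge the IAO charge, at B3LYP-D3(BJ)/def2-SVP on the data set's geometries. On that footing the calculation gives a bond order of 0.30 for C9-N6 at the transition state and a bond order of 0.43 for C3-C9. On how far each has come: C9-N6 has made 27% of its change in bond order, and C3-C9 has made 58% of its change in bond order. For the pair, the two forming and breaking bonds have made 42% of their change in bond order on average.

How high is the saddle point, and on what terms is that counted? For the energies, what follows is electronic energy at B3LYP-D3/TZVP in the gas phase wherever nothing else is named, with each barrier counted from the reactant as the data set optimised it on its own. The energies are the RGD1 data set's own, at B3LYP-D3/TZVP; the set assigned the saddle point to this reaction with a trained classifier and reports no path followed from it at a DFT level; bond orders and charges are ours, at B3LYP-D3(BJ)/def2-SVP on the data set's geometries. The calculation gives a 51.7 kcal/mol barrier in electronic energy at B3LYP-D3/TZVP in the gas phase (above the reactant as the data set optimised it on its own). Between the two sides it gives a reaction energy of -29.9 kcal/mol in electronic energy at B3LYP-D3/TZVP in the gas phase (between the molecules of the two sides, each as the data set optimised it on its own). For the way back it gives a reverse barrier of 81.6 kcal/mol in electronic energy at B3LYP-D3/TZVP in the gas phase (above the product as the data set optimised it on its own).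

Now the verdicts, item by item. On the new bond: the blind forecast of 2.25 Å for C9-N6 at the transition state came out 0.05 Å too short, which counts as a hit. On the breaking bond: the forecast of 2.15 Å for C3-C9 came out 0.06 Å too long, which counts as a hit. On where the saddle point lies: the blind forecast that the transition state would be central holds: this is a central transition state. On the height: the blind forecast of 37.0 kcal/mol for the barrier in electronic energy at B3LYP-D3/TZVP in the gas phase (above the reactant as the data set optimised it on its own) came out 14.7 kcal/mol too low.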